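A: In `FC(F)(F)[C:4]1=[C:3](c2ncco2)[CH2:9][N:8]=[N:5][CH2:2]1>>FC(F)(F)[C:4]([C:3](c1ncco1)=[CH2:9])=[CH2:2].[N:8]#[N:5]`, the trifluoromethyl group sits on C4 and the oxazole ring on C3, the two carbons of the ring double bond. C2 and C9 are methylene carbons, and each is bonded to one nitrogen, N5 and N8.

B: Which bonds change?

A: C2-N5 breaks and C9-N8 breaks. C9-C3 rises to a double bond, C4-C2 rises to a double bond, and C3-C4 drops to a single bond. N5-N8 rises to a triple bond. The step drawn here, read from left to right, is a retro-Diels-Alder loss of dinitrogen from a 3,6-dihydropyridazine to a diene.

B: What would a forecaster make of that from the structures alone?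

A: The forecaster pictured both carbon-nitrogen bonds breaking in one pericyclic event. It reasoned that neither substituent sat on a breaking bond, so their effect on the barrier should be indirect. The forecaster expected an exothermic step from the new triple bond and the two new conjugated pi bonds.

B: Now the height of the saddle point.

A: Energies are given in electronic energy at ωB97M-V/def2-TZVP//B3LYP-D3(BJ)/def2-SVP in the gas phase, unless something else is named, and a barrier is counted from the reactant at its lowest located minimum. The calculation finds a barrier of 13.2 kcal/mol in electronic energy above the reactant at its lowest located minimum at ωB97M-V/def2-TZVP//B3LYP-D3(BJ)/def2-SVP in the gas phase. The blind forecast of 28.0 kcal/mol for the barrier in electronic energy above the reactant at its lowest located minimum at ωB97M-V/def2-TZVP//B3LYP-D3(BJ)/def2-SVP in the gas phase came out 14.8 kcal/mol too high.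

B: That is the bare electronic energy. What comes next?

A: Zero-point energy is the vibrational energy that a molecule keeps at absolute zero. With that term in, the step has a barrier of 11.3 kcal/mol in electronic energy with zero-point energy above the reactant at its lowest located minimum at ωB97M-V/def2-TZVP//B3LYP-D3(BJ)/def2-SVP in the gas phase. On the optimised structures themselves, going from electronic energy to electronic energy with zero-point energy at B3LYP-D3(BJ)/def2-SVP in the gas phase lowers the barrier, counted from the reactant at its lowest located minimum, by 1.9 kcal/mol.

B: Enthalpy?

A: Enthalpy brings a barrier of 11.5 kcal/mol in enthalpy above the reactant at its lowest located minimum at ωB97M-V/def2-TZVP//B3LYP-D3(BJ)/def2-SVP in the gas phase.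

B: And free energy?

A: The harmonic treatment brings a barrier of 11.5 kcal/mol in free energy (harmonic, 1 atm) above the reactant at its lowest located minimum at ωB97M-V/def2-TZVP//B3LYP-D3(BJ)/def2-SVP in the gas phase. Treating the low modes separately brings a barrier of 11.3 kcal/mol in free energy (low modes after Grimme, 1 atm) above the reactant at its lowest located minimum at ωB97M-V/def2-TZVP//B3LYP-D3(BJ)/def2-SVP in the gas phase.

B: The standard state?

A: The harmonic treatment reaches a barrier of 11.5 kcal/mol in free energy (harmonic, 1 M) above the reactant at its lowest located minimum at ωB97M-V/def2-TZVP//B3LYP-D3(BJ)/def2-SVP in the gas phase. The low-mode treatment reaches a barrier of 11.3 kcal/mol in free energy (low modes after Grimme, 1 M) above the reactant at its lowest located minimum at ωB97M-V/def2-TZVP//B3LYP-D3(BJ)/def2-SVP in the gas phase.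

B: Keep the geometries and change the functional.

A: The barrier in electronic energy above the reactant at its lowest located minimum in the gas phase, always with the saddle point and the minima on both sides as optimised at B3LYP-D3(BJ)/def2-SVP, comes to 10.8 kcal/mol at B3LYP-D3(BJ)/def2-SVP, 10.5 kcal/mol at B3LYP/6-31G(d), 15.1 kcal/mol at PBE0-D3(BJ)/def2-SVP, 14.4 kcal/mol at ωB97X-D/def2-TZVP and 13.2 kcal/mol at ωB97M-V/def2-TZVP. Taken one by one, set against B3LYP-D3(BJ)/def2-SVP, PBE0-D3(BJ)/def2-SVP//B3LYP-D3(BJ)/def2-SVP raises the barrier, counted from the reactant at its lowest located minimum, by 4.2 kcal/mol, both in electronic energy in the gas phase. Next, set against B3LYP-D3(BJ)/def2-SVP, ωB97X-D/def2-TZVP//B3LYP-D3(BJ)/def2-SVP raises the barrier, counted from the reactant at its lowest located minimum, by 3.5 kcal/mol, both in electronic energy in the gas phase. The remaining comparison: set against B3LYP-D3(BJ)/def2-SVP, B3LYP/6-31G(d)//B3LYP-D3(BJ)/def2-SVP moves the barrier, counted from the reactant at its lowest located minimum, by 0.4 kcal/mol, which counts as about the same, both in electronic energy in the gas phase.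

B: And a solvent?

A: Acetonitrile comes first: going from the gas phase to a conductor-like polarizable continuum model of acetonitrile at B3LYP-D3(BJ)/def2-SVP, in electronic energy, raises the barrier, counted from the reactant at its lowest located minimum, by 1.6 kcal/mol. With its second model, going from the gas phase to the SMD (solvation model based on density) continuum model of acetonitrile at B3LYP-D3(BJ)/def2-SVP, in electronic energy, raises the barrier, counted from the reactant at its lowest located minimum, by 2.6 kcal/mol. Toluene comes next: going from the gas phase to a conductor-like polarizable continuum model of toluene at B3LYP-D3(BJ)/def2-SVP, in electronic energy, moves the barrier, counted from the reactant at its lowest located minimum, by 0.9 kcal/mol, which counts as about the same. With its second model, going from the gas phase to the SMD (solvation model based on density) continuum model of toluene at B3LYP-D3(BJ)/def2-SVP, in electronic energy, raises the barrier, counted from the reactant at its lowest located minimum, by 1.6 kcal/mol.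

B: Where does the step lead?

A: The path closes with a reaction energy in electronic energy between the minima at the two ends of the path at ωB97M-V/def2-TZVP//B3LYP-D3(BJ)/def2-SVP in the gas phase that comes to -36.3 kcal/mol. The geometry level shows a reaction energy in electronic energy between the minima at the two ends of the path at B3LYP-D3(BJ)/def2-SVP in the gas phase that comes to -29.9 kcal/mol. The products stand at a reaction energy in electronic energy between the separate, relaxed molecules of the two sides at ωB97M-V/def2-TZVP//B3LYP-D3(BJ)/def2-SVP in the gas phase that comes to -35.0 kcal/mol. The blind forecast of -35.0 kcal/mol for the reaction energy in electronic energy between the separate, relaxed molecules of the two sides at ωB97M-V/def2-TZVP//B3LYP-D3(BJ)/def2-SVP in the gas phase came out exactly right, which counts as a hit.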